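Start with the drawing of `[O:9]=[C:8]1[CH2:2][CH:3]=[C:7](Cl)[CH2:5]1`, a five-membered ring that holds a ketone and one double bond. The carbonyl carbon C8 carries O9 and has a methylene group on each side, C2 and C5. The chlorine stands on C7, the ring carbon joined to C5 and double-bonded to C3. So C5 sits right next to the chlorine-bearing carbon, and C2 sits next to C3, which bears a hydrogen. The step gives carbon monoxide, `[C-:8]#[O+:9]`, and the diene `[CH2:2]=[CH:3][C:7](=[CH2:5])Cl`. The bonds C2-C8 and C5-C8 break. C2-C3 rises to a double bond and C7-C5 rises to a double bond, while C3-C7 drops to a single bond. C8-O9 rises to a triple bond.

What would one expect from the drawing alone? The forecaster argued that the gain of conjugation in the diene and the release of a very stable small molecule would drive the step. It expected the cost to come from breaking two carbon-carbon single bonds in the same event, and it judged that the ring would have nothing worth mentioning to give back. The forecaster reasoned that the lopsided ring would make the two breaking bonds unequal. The forecaster pictured electron density that would build up at the ends of an incipient allyl unit as the bonds to C8 lengthened. If C2-C8 stretched first, the allyl unit would span C2, C3 and C7 and would put one end on the chlorine-bearing carbon. The forecaster mistakenly thought the chlorine could then share the load through its lone pairs, which in fact donate electron density and cannot take up an excess of it. If C5-C8 stretched first, the allyl unit would span C5, C7 and C3, and the chlorine would stand on the central carbon, which on the forecaster's reasoning should give no such help. The forecaster concluded that C2-C8 would run ahead of C5-C8. It expected a single transition state and no intermediate. The forecaster reasoned that this transition state should lie roughly midway, with both ring bonds stretched and the carbon-oxygen bond still short of its triple-bond length.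

Now to the calculation, with the ground rules for what comes next: barriers are counted from the minimum at the reactant end of the path; unless something else is named they are given in electronic energy, in the gas phase, at B3LYP-D3(BJ)/def2-SVP. For the bonds, the bond orders are of Wiberg's kind, in the IAO basis.

Follow the path from the ketone end. The pair of ring bonds to C8 is what to watch. 4% into the stretch of the path in which the bonds change, the electronic energy at B3LYP-D3(BJ)/def2-SVP in the gas phase stands at 18.0 kcal/mol above the minimum at the reactant end of the path; C2-C8 is 1.62 Å long (bond order 0.90), C5-C8 is 1.62 Å long (0.89).

Where does the transition state lie? The transition state lies at 51% of the stretch of the path in which the bonds change. The climb to that point comes out as a barrier of 53.4 kcal/mol in electronic energy above the minimum at the reactant end of the path at B3LYP-D3(BJ)/def2-SVP in the gas phase. Right beside it stands a barrier of 55.8 kcal/mol in electronic energy above the minimum at the reactant end of the path at ωB97M-V/def2-TZVP//B3LYP-D3(BJ)/def2-SVP in the gas phase. On the height, the blind forecast of 48.0 kcal/mol for the barrier in electronic energy above the minimum at the reactant end of the path at B3LYP-D3(BJ)/def2-SVP in the gas phase was 5.4 kcal/mol too low. The blind forecast that the transition state would be central holds: judged by how far the bond changes have come, the transition state is central.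

Which ring bond goes first? As to the sequence, the forecast that C2-C8 would change before C5-C8 along the path does not hold: along the path C2-C8 and C5-C8 change together. Each ring bond can be timed on its own: C2-C8 is half changed at 46% of the stretch of the path in which the bonds change, and C5-C8 is half changed at 47% of that stretch. C2-C8 and C5-C8 are about equally far along at the transition state. Looking over the whole path, the blind forecast that the path would run in one stage holds: along the path the bonds change in one stage.

Last, look at what is left between C8 and its two old neighbours. 99% into the stretch of the path in which the bonds change, the electronic energy at B3LYP-D3(BJ)/def2-SVP in the gas phase stands at 35.7 kcal/mol above the minimum at the reactant end of the path; C2-C8 is 2.68 Å long (bond order 0.05), C5-C8 is 2.67 Å long (0.06).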